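A: Here is the step as drawn: `NC(=O)[C:5](/[CH:9]=[CH:1]/COC[CH:6]=[CH2:4])=[CH2:2]>>NC(=O)[C:5]1=[CH:9][C@@H:1]2COC[C@@H:6]2[CH2:4][CH2:2]1`. C5 carries the primary amide group and is double-bonded to C2, a terminal methylene end. C9 stands between C5 and C1 and bears one hydrogen. C1 carries a methylene group, which leads through the ether oxygen to a second methylene group on C6. C4 is the other terminal methylene end, double-bonded to C6.

B: Which bonds must change?

A: C1-C6 forms and C2-C4 forms. C1-C9, C5-C2 and C6-C4 each drop to a single bond, and C9-C5 rises to a double bond. The product as drawn has a six-membered carbon ring, made of C5, C9, C1, C6, C4 and C2, and a five-membered ring holding the oxygen. The two rings share C1-C6, and the amide group stays on C5.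

A: As drawn, from left to right, this step is an intramolecular Diels-Alder reaction.

B: Where do the structures come from?

A: The saddle point and the minima on both sides were optimised at B3LYP-D3(BJ)/def2-SVP, and at the saddle point the ring fusion at C1-C6 is cis. Every other level is a single point on those geometries.

B: Then three questions stay open. How high is the barrier at the geometry's own level, what does each other level give, and how far does each stand from the first?

A: One note before the energies: what follows is electronic energy at B3LYP-D3(BJ)/def2-SVP in the gas phase, with each barrier counted from the reactant at its lowest located minimum, wherever nothing else is named. The step has a barrier that comes to 16.3 kcal/mol in electronic energy above the reactant at its lowest located minimum at B3LYP-D3(BJ)/def2-SVP in the gas phase.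

B: And B3LYP/6-31G(d)?

A: That single point gives a barrier that comes to 21.3 kcal/mol in electronic energy above the reactant at its lowest located minimum at B3LYP/6-31G(d)//B3LYP-D3(BJ)/def2-SVP in the gas phase.

B: With B3LYP-D3(BJ)/def2-TZVP?

A: Here the step has a barrier that comes to 18.5 kcal/mol in electronic energy above the reactant at its lowest located minimum at B3LYP-D3(BJ)/def2-TZVP//B3LYP-D3(BJ)/def2-SVP in the gas phase.

B: And the remaining two, M06-2X/def2-TZVP and ωB97X-D/def2-SVP?

A: The first of these gives a barrier that comes to 20.5 kcal/mol in electronic energy above the reactant at its lowest located minimum at M06-2X/def2-TZVP//B3LYP-D3(BJ)/def2-SVP in the gas phase. The second gives a barrier that comes to 20.0 kcal/mol in electronic energy above the reactant at its lowest located minimum at ωB97X-D/def2-SVP//B3LYP-D3(BJ)/def2-SVP in the gas phase.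

B: Now the reaction energies, in the same order.

A: The geometry's own level gives a reaction energy that comes to -40.7 kcal/mol in electronic energy between the reactant and the product, each at its lowest located minimum at B3LYP-D3(BJ)/def2-SVP in the gas phase. Next comes a reaction energy that comes to -37.2 kcal/mol in electronic energy between the reactant and the product, each at its lowest located minimum at B3LYP/6-31G(d)//B3LYP-D3(BJ)/def2-SVP in the gas phase. Then there is a reaction energy that comes to -34.7 kcal/mol in electronic energy between the reactant and the product, each at its lowest located minimum at B3LYP-D3(BJ)/def2-TZVP//B3LYP-D3(BJ)/def2-SVP in the gas phase. The remaining two are a reaction energy that comes to -40.4 kcal/mol in electronic energy between the reactant and the product, each at its lowest located minimum at M06-2X/def2-TZVP//B3LYP-D3(BJ)/def2-SVP in the gas phase and a reaction energy that comes to -49.1 kcal/mol in electronic energy between the reactant and the product, each at its lowest located minimum at ωB97X-D/def2-SVP//B3LYP-D3(BJ)/def2-SVP in the gas phase.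

B: How far does each barrier stand from the one at the geometry's own level?

A: Take them in the same order. In electronic energy in the gas phase, the change from B3LYP-D3(BJ)/def2-SVP to B3LYP/6-31G(d)//B3LYP-D3(BJ)/def2-SVP raises the barrier, counted from the reactant at its lowest located minimum, by 5.0 kcal/mol. Next, in electronic energy in the gas phase, the change from B3LYP-D3(BJ)/def2-SVP to B3LYP-D3(BJ)/def2-TZVP//B3LYP-D3(BJ)/def2-SVP raises the barrier, counted from the reactant at its lowest located minimum, by 2.2 kcal/mol. Then, in electronic energy in the gas phase, the change from B3LYP-D3(BJ)/def2-SVP to M06-2X/def2-TZVP//B3LYP-D3(BJ)/def2-SVP raises the barrier, counted from the reactant at its lowest located minimum, by 4.2 kcal/mol. Finally, in electronic energy in the gas phase, the change from B3LYP-D3(BJ)/def2-SVP to ωB97X-D/def2-SVP//B3LYP-D3(BJ)/def2-SVP raises the barrier, counted from the reactant at its lowest located minimum, by 3.7 kcal/mol.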